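`O=C(c1ccccc1)[CH2:1][CH2:7][O:8][CH:2]=[O:3]>>[OH:3][CH:2]=[O:8].O=C(c1ccccc1)[CH:1]=[CH2:7]`

`C[CH2:1][CH2:7][O:8][CH:2]=[O:3]>>C[CH:1]=[CH2:7].[O:8]=[CH:2][OH:3]`

Each of the two reactions drawn here, read from left to right, is an ester pyrolysis (syn elimination of an acid from a carboxylic or carbonic ester).

The same six atoms react in the 3-oxo-3-phenylpropyl member and in the propyl member. They are the three atoms of the formate ester group, with C2 as its formyl carbon, O3 as its carbonyl oxygen and O8 as the oxygen that links it to the chain, and three atoms of the chain: C7, bonded to O8; C1, bonded to C7; and H1, on C1. The 3-oxo-3-phenylpropyl member starts from 3-oxo-3-phenylpropyl formate, the propyl member from propyl formate. In each reaction the H1-O3 bond forms, and the H1-C1 and C7-O8 bonds break. C1-C7 rises to a double bond, O8-C2 rises to a double bond, and C2-O3 drops to a single bond. At the transition state the reacting atoms form a ring of six atoms. The one group that is changed stands directly on C1, an atom that loses a bond: the propyl member has a methyl group there, the 3-oxo-3-phenylpropyl member a benzoyl group. Both reactions give formic acid, in which O3 carries the former H1 and O8 is the carbonyl oxygen. The second product holds C1 and C7: propene from the propyl member, phenyl vinyl ketone from the 3-oxo-3-phenylpropyl member.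

For either member a barrier is the height above the reactant at its lowest located minimum; electronic energy and the level B3LYP-D3(BJ)/def2-SVP hold for every barrier here; no structure is optimised anew in the solvent model: the geometries are the gas-phase ones; at 1.0 kcal/mol or less a gap counts as too close to call. In the gas phase one finds a barrier of 40.5 kcal/mol for the 3-oxo-3-phenylpropyl member and of 49.8 kcal/mol for the propyl member, a gap of 9.3 kcal/mol with the 3-oxo-3-phenylpropyl member as the lower. In a conductor-like polarizable continuum model of toluene the barrier is 40.3 kcal/mol for the 3-oxo-3-phenylpropyl member and 49.4 kcal/mol for the propyl member; between the two lies a gap of 9.1 kcal/mol, the 3-oxo-3-phenylpropyl member being the lower. Set against the gas phase, the conductor-like model of toluene moves the 3-oxo-3-phenylpropyl member's barrier by -0.2 kcal/mol and the propyl member's by -0.4 kcal/mol; the propyl member's barrier less the 3-oxo-3-phenylpropyl member's makes a gap of +9.3 kcal/mol before the change and of +9.1 kcal/mol after, a move of 0.2 kcal/mol. Across 157 counted pairs of 169 reactions in this class, the same change of medium moves a barrier by 0.4 kcal/mol in the median and a pair's gap by 0.4 kcal/mol, sizes without sign; eight of ten gaps move by 0.8 kcal/mol or less; counted over the 105 pairs whose gap is called in the gas phase: the same order in the conductor-like model of toluene in 100, the other order in none, too close to call in 5; the count holds this pair too. When a further pair of the class is taken up, the estimate of the gap in the conductor-like model of toluene is the gap in the gas phase, to within 0.8 kcal/mol in eight cases of ten; a barrier by itself moves by 0.4 kcal/mol in the median, no further than a gap (0.4 kcal/mol); how true the continuum model is lies outside these numbers. For this pair the gap's move is 0.2 kcal/mol: within the 0.8 kcal/mol of eight in ten; the pair's order holds: the 3-oxo-3-phenylpropyl member has the lower barrier in the gas phase and in the conductor-like model of toluene.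

How often such an estimate holds was counted on some computed cases of the class; for further cases it may hold less often.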